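Which bonds have to be made and which broken, atom label by atom label, in `CC[N+:7](=[CH2:2])[O-:5].COC(=O)[C:8]#[N:9]>>CC[N:7]1[CH2:2][N:9]=[C:8](C(=O)OC)[O:5]1`?

As drawn, from left to right, this step is a 1,3-dipolar cycloaddition of a nitrone to a cyano group.

Which bonds are new on the right? Two bonds form. C2-N9 joins the methylene carbon of the nitrone to the nitrogen of the cyano group, and O5-C8 joins the nitrone oxygen to the cyano carbon.

Which bonds are gone? As drawn, no atom pair that is bonded on the left comes apart on the right. C2-N7 drops to a single bond, and N9-C8, a triple bond on the left, drops to a double bond.

What are the two molecules on the left? The first, `[CH2:2]=[N+:7]([O-:5])CC`, is the nitrone: C2 carries two hydrogens, N7 carries an ethyl group and a formal positive charge, and O5 carries a formal negative charge. The second, `COC(=O)[C:8]#[N:9]`, is a methyl ester with the cyano group on its carbonyl carbon: C8 bears the ester, and N9 carries neither hydrogen nor group.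

What stands on the right? One molecule, `CC[N:7]1[CH2:2][N:9]=[C:8](C(=O)OC)[O:5]1`, with a five-membered ring. Three of its ring atoms, C2, N7 and O5, come from the nitrone, and two, C8 and N9, from the cyano group. N7 and O5 are neutral as drawn.

The level is B3LYP-D3(BJ)/def2-SVP in the gas phase, for geometries and harmonic frequencies too; both reaction energies are differences between the separate, relaxed molecules of the two sides, product side less reactant side; in this class two molecules become one.

For this step the calculation gives a reaction energy of -28.9 kcal/mol in electronic energy and of -25.3 kcal/mol with zero-point energy: its correction is +3.6 kcal/mol.

Zero-point energy is what vibrations hold even at absolute zero; where two molecules join, part of their translation and rotation turns into new vibrations, which add to the product side's zero-point energy.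

Over all 22,029 computed steps in which two molecules become one, whatever their class, none larger than 28 non-hydrogen atoms, +4.5 kcal/mol is the median correction, and from +3.4 kcal/mol to +5.6 kcal/mol lie four in five; a step of an unknown class can go by this: add 4.5 kcal/mol to its electronic reaction energy, give or take 1.1 kcal/mol. That count is mostly of cycloadditions, though, and a whole class of any kind can lie outside its margin.

Within the class, over 67 counted steps, the correction has its median at +3.6 kcal/mol; +3.3 kcal/mol to +3.8 kcal/mol holds four of five; this step lies inside that range.

To estimate the reaction energy with zero-point energy of a further step of this class, add 3.6 kcal/mol to its electronic reaction energy and allow 0.3 kcal/mol, that range's farthest reach from its median; such a margin covers the correction alone and says nothing of how accurate either reaction energy is.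

For this step the coarser estimate is -24.4 kcal/mol, the computed value -25.3 kcal/mol: 0.9 kcal/mol away, inside the coarser rule's margin of 1.1 kcal/mol.

With the class's median, -28.9 kcal/mol plus 3.6 kcal/mol, the estimate for this step, -25.3 kcal/mol, meets the computed value to the tenth; of the two the class's rule lands nearer.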